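Which bonds change in the step `C/N=C1/C[CH2:3][O:1]1>>C/N=C1/C[C-:3]=[O+:1]1.[H][H]`, and how high is its barrier? The bond to be made is H3a-H3b; the bonds to be broken are C3-H3a and C3-H3b. What changes in this step is this: a hydrogen-hydrogen bond forms, two carbon-hydrogen bonds break and a carbon-oxygen single bond becomes a double bond; the class of this step holds steps that start from one molecule, taken from two public data sets and computed anew, that share one pattern of such changes with it. Of a structure only the changing bonds, and which of them have an atom in common, decide on membership; 8 non-hydrogen atoms is the largest member's size. The reactant `C/N=C1/C[CH2:3][O:1]1` is a neutral molecule built on a four-membered ring of three carbon atoms and one oxygen atom, O1. The ring carbon bonded to O1 carries an exocyclic double bond to a nitrogen atom, and that nitrogen bears a methyl group. A methylene group stands next to this carbon in the ring, and C3 joins that methylene group to O1. C3 is a further methylene carbon of the ring and bears H3a and H3b. O1 has two single bonds, one to C3 and one to the ring carbon that carries the nitrogen, and it bears no hydrogen. H3a and H3b sit on the same carbon, and H3a-H3b is the bond of the product dihydrogen, `[H][H]`. At the saddle point C3, H3a and H3b form a three-membered ring, and O1 lies outside it. In the other product, `C/N=C1/C[C-:3]=[O+:1]1`, C3-O1 is a double bond, C3 bears no hydrogen and a formal negative charge, and O1 bears a formal positive charge. The two barriers are taken from the minimum at the reactant end of the path; one level serves throughout, B3LYP-D3(BJ)/def2-SVP, for geometries and harmonic frequencies too; free energies are for an ideal gas at 1 atm, 298.15 K; in this class one molecule passes through the saddle point. To the electronic barrier are added the changes in zero-point energy and thermal enthalpy and the entropy term, which is minus the temperature times the change in entropy. This step has an electronic barrier of 94.3 kcal/mol; in free energy it stands at 87.6 kcal/mol: a correction of -6.7 kcal/mol. 64 of this class's steps give a median correction of -6.5 kcal/mol; their middle four fifths span -7.2 kcal/mol to -6.1 kcal/mol; the step told here lies inside that range. Taking 6.5 kcal/mol off the electronic barrier of each of these steps gave the one in free energy to within 0.7 kcal/mol in at least four cases in five: the margin to keep. For this step the median correction gives 87.8 kcal/mol, the computed barrier 87.6 kcal/mol: a gap of 0.2 kcal/mol, inside the margin.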